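`CC[C:9]1=[C:7](C(C)(C)C)[O:1][C:4](=[O:5])[C:8]1=[O:2]>>CC[C:9]([C:7](C(C)(C)C)=[O:1])=[C:8]=[O:2].[C-:4]#[O+:5]`

`CC(C)(C)[C:7]1=[C:9](c2ccco2)[C:8](=[O:2])[C:4](=[O:5])[O:1]1>>CC(C)(C)[C:7]([C:9](c1ccco1)=[C:8]=[O:2])=[O:1].[C-:4]#[O+:5]`

One class holds both reactions shown: taken from left to right as drawn, either one is a loss of carbon monoxide from a furan-2,3-dione to an alpha-oxoketene.

The one change between the two structures is the group on C9: an ethyl group in the ethyl member, a 2-furyl ring in the 2-furyl member. On the left-hand side of each reaction stands a single molecule built on a five-membered ring. Going round that ring, the atoms are O1, C4, C8, C9 and C7, with O5 doubly bonded to C4, O2 doubly bonded to C8, and a double bond between C9 and C7. On the right-hand side stand two molecules: an open chain carrying a ketene unit, and carbon monoxide, made of C4 and O5. Two bonds are gone, O1-C4 and C4-C8, and the ring is gone with them. The right-hand side joins no two atoms that were unbonded on the left; its new bonds are changed ones between the same partners. O1-C7 rises to a double bond, C8-C9 rises to a double bond, C9-C7 drops to a single bond, and C4-O5 rises to a triple bond. In the chain, O1 is a ketone oxygen on C7, and C9, C8 and O2 form the ketene unit. The changed group is bonded to C9 on both sides, and C9 is itself an atom whose bonds change: a ring carbon between C7 and C8 on the left, the end carbon of the ketene unit on the right. The two broken bonds do not touch C9: C8, one end of C4-C8, is its neighbour, and C7 stands between C9 and O1.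

A difference of 1.0 kcal/mol or less is too close to call; above that, the lower reaction energy is the more negative or less positive one; for both members the reaction energy is taken between the separate, relaxed molecules of the two sides, right-hand side less left-hand side; only the kind of energy changes; level and medium stay B3LYP-D3(BJ)/def2-SVP and the gas phase; neither kind of energy has structures of its own: structures and harmonic frequencies are those of B3LYP-D3(BJ)/def2-SVP; in the free energies the temperature is 298.15 K and each molecule is an ideal gas at 1 atm; one molecule ends as two in both reactions: translation and rotation are gained at the cost of vibration, a gain of entropy that the free energy counts and the electronic energy does not.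

The ethyl member's reaction energy in electronic energy amounts to 21.8 kcal/mol, the 2-furyl member's to 24.6 kcal/mol: a difference of 2.8 kcal/mol, and the ethyl member lies lower.

In free energy the reaction energy of the ethyl member is 6.3 kcal/mol and that of the 2-furyl member 8.7 kcal/mol: the ethyl member is lower in reaction energy by 2.4 kcal/mol.

On paper, the 2-furyl member's reaction forwards and the ethyl member's backwards add up to an exchange, whose energy is the 2-furyl member's reaction energy less the ethyl member's.

As the kind of energy changes, the ethyl member's reaction energy shifts by -15.5 kcal/mol, the 2-furyl member's by -15.9 kcal/mol; the difference between the two changes by 0.4 kcal/mol, from +2.8 kcal/mol to +2.4 kcal/mol.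

The count for this class covers 387 pairs built from 281 reactions: 0.3 kcal/mol is the median size of a difference's change, 15.7 kcal/mol that of a reaction energy's shift; in eight pairs out of ten the change is 0.6 kcal/mol or less; 227 pairs can be ranked in electronic energy, and in free energy the ranking is unchanged in 219, reversed in none and lost, as too close, in 8; this pair was itself counted for the class.

In the case of one more pair from this class, take the difference in free energy to be its value in electronic energy: within 0.6 kcal/mol of that value eight times out of ten; the lower member stays the lower in 219 of 227 pairs that can be ranked; one reaction energy alone shifts by 15.7 kcal/mol in the median, at least double the 0.3 kcal/mol of a difference; agreement between the two settings is counted; the accuracy of the harmonic treatment is a separate matter.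

This pair: a change of 0.4 kcal/mol in the difference, within the 0.6 kcal/mol that covers eight pairs in ten; the ethyl member stays the lower member, in electronic energy and in free energy.

How often such an estimate holds was counted on some computed cases of the class; for further cases it may hold less often.

On the same geometries the more reliable ωB97M-V/def2-TZVP gives electronic reaction energies of +15.7 kcal/mol for the ethyl member and +16.0 kcal/mol for the 2-furyl member. By those values the two reaction energies are too close to rank. In free energy, by the same corrections as above, they become +0.2 kcal/mol for the ethyl member and +0.1 kcal/mol for the 2-furyl member, so there the two reaction energies are too close to rank.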